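The forecaster saw the structures, the bonds that change, the level, the medium and the question. It saw no number of any calculation. I start from the same place, and I commit as I go.

The reaction is `COC(=O)[C:8](S(C)(=O)=O)=[N+:7]=[N-:3].N#C[C:2]#[C:4]C#N>>COC(=O)[C@@:8]1(S(C)(=O)=O)[N:7]=[N:3][C:4](C#N)=[C:2]1C#N`. The step drawn here, read from left to right, is a 1,3-dipolar cycloaddition of a diazo compound to an alkyne. Partner A is `COC(=O)[C:8](=[N+:7]=[N-:3])S(C)(=O)=O`, which bears N3, N7 and C8, and partner B is `N#C[C:2]#[C:4]C#N`, which bears C2 and C4.

I read the drawing. C8 carries an ester group and a methylsulfonyl group. C2 and C4 are joined by a triple bond, and each carries a cyano group. Two bonds form, C8-C2 and N3-C4. The product holds a five-membered ring.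

What did the forecaster make of this? The forecaster reasoned that two withdrawing groups on C8 would pull down the highest occupied orbital of the diazo unit. It reasoned that partner A would then be a poor electron donor. The forecaster thought that partner B would be a poor donor too. It concluded that this electronic mismatch would raise the barrier. The forecaster assumed that C8 would be the more nucleophilic end of the diazo unit. C8-C2 should then be the shorter of the two forming bonds at the transition state. The forecaster judged that the transition state would be early. It guessed one figure for the barrier above the complex and one length for each forming bond.

That is the forecast. Now I turn to the calculation.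

The path runs in one stage. The saddle point carries a single imaginary frequency of 395i cm-1.

I settle the geometry next, one bond at a time. The closed ring has a C8-C2 distance of 1.48 Å at the product end of the path and an N3-C4 distance of 1.42 Å. I go back up the path and read a C8-C2 distance of 2.17 Å at the transition state. The forecast of 2.22 Å for C8-C2 came out 0.05 Å too long, which counts as a hit.

Now the nitrogen end, with an N3-C4 distance of 2.27 Å. The forecast of 2.55 Å for N3-C4 came out 0.28 Å too long.

How far has each bond come? I need a measure for that. The bond orders are of Wiberg's kind, in the IAO basis and the charges are IAO charges, at B3LYP-D3(BJ)/def2-SVP. The structure has a C8-C2 bond order of 0.34 at the transition state and an N3-C4 bond order of 0.26. Within the partners I find a C2-C4 bond order of 2.20 and an N7-N3 bond order of 2.34. The two forming bonds have made 28% of their change in bond order on average. The blind forecast that the transition state would be early holds: the transition state is early.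

I want the orbitals now. The calculation places the HOMO of partner A at -7.5 eV at B3LYP-D3(BJ)/def2-SVP and the HOMO of partner B at -9.1 eV at B3LYP-D3(BJ)/def2-SVP. The gap from the HOMO of partner A to the LUMO of partner B at B3LYP-D3(BJ)/def2-SVP, 4.1 eV, is smaller than the gap from the HOMO of partner B to the LUMO of partner A at B3LYP-D3(BJ)/def2-SVP, 6.4 eV.

Next I follow the charge. Partner A has given up 0.23 e of charge at the transition state, and partner B has taken up 0.23 e of charge at the transition state. For C8 alone I compare two points, -0.38 e on C8 at the reactant end of the path and -0.24 e on C8 at the transition state.

I have held back the energies until here. Unless something else is named, an energy here is an electronic energy at ωB97M-V/def2-TZVP on geometries from B3LYP-D3(BJ)/def2-SVP in the gas phase, and a barrier is counted from the complex of the two partners.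

What does it cost to reshape the partners? The electronic distortion energy of partner A at B3LYP-D3(BJ)/def2-SVP in the gas phase, 19.3 kcal/mol, is larger than that of partner B, 15.5 kcal/mol. Against those costs stands an electronic interaction energy of -21.0 kcal/mol between the two distorted partners at the transition state at B3LYP-D3(BJ)/def2-SVP in the gas phase.

The step as a whole has a -36.6 kcal/mol reaction energy in electronic energy between the minima at the two ends of the path at ωB97M-V/def2-TZVP//B3LYP-D3(BJ)/def2-SVP in the gas phase.

One question remains, the height of the climb. The calculation gives a barrier in electronic energy above the complex of the two partners at ωB97M-V/def2-TZVP//B3LYP-D3(BJ)/def2-SVP in the gas phase that comes to 22.9 kcal/mol. The blind forecast of 14.0 kcal/mol for the barrier in electronic energy above the complex of the two partners at ωB97M-V/def2-TZVP//B3LYP-D3(BJ)/def2-SVP in the gas phase came out 8.9 kcal/mol too low.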